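`C[Si](C)(C)O[CH2:2][C:3][O:6]C`

Bonds H2-C3 and H2-C2 are the two to watch in `C[Si](C)(C)O[CH2:2][C:3][O:6]C>>C[Si](C)(C)O/[CH:2]=[CH:3]\[O:6]C`. The step drawn here, read from left to right, is a 1,2-shift of hydrogen in a singlet carbene. The molecule on the left, `C[O:6][C:3][CH2:2]O[Si](C)(C)C`, is a carbene: C3 is the carbene carbon and carries a methoxy group through O6. Its neighbour C2 is a methylene carbon with a trimethylsilyloxy group on it, and H2 is one of the two hydrogens there. The molecule on the right, `C[O:6]/[CH:3]=[CH:2]\O[Si](C)(C)C`, is an alkene with a methoxy group at one end and a trimethylsilyloxy group at the other, the two drawn cis across the double bond. H2-C3 is the one new bond on the product side, and it puts a hydrogen on C3. H2-C2 is gone from that side. C2-C3, a single bond on the left, rises to a double bond on the right. The two reaction energies told here are taken between the reactant and the product, each at its lowest located minimum, as the product side's energy less the reactant side's; throughout this class one molecule becomes another; everything here is at B3LYP-D3(BJ)/def2-SVP in the gas phase, the geometries and harmonic frequencies too. This step's reaction energy is -50.1 kcal/mol in electronic energy and -48.7 kcal/mol with zero-point energy: a correction of +1.4 kcal/mol. With the count of molecules unchanged no vibration is won from free motion or lost to it; each vibration holds zero-point energy even at absolute zero, and the correction comes from how stiff the vibrations are on either side. For the 14,077 computed steps of whatever class in which one molecule becomes another, the largest with 26 non-hydrogen atoms, around a median of 0.0 kcal/mol, four in five of the corrections lie from -0.9 kcal/mol to +1.8 kcal/mol; a step of an unknown class can go by its electronic reaction energy alone, give or take 1.8 kcal/mol. Within the class, over 117 counted steps, the correction has its median at +1.6 kcal/mol; +0.8 kcal/mol to +2.0 kcal/mol holds four of five; this step's own correction lies inside that range. Knowing the class sharpens the estimate: add 1.6 kcal/mol to the electronic reaction energy of a further step to reach the one with zero-point energy, margin 0.8 kcal/mol, that range's farthest reach from its median; it is the correction's spread that the margin measures: how accurate the reaction energy is at this level is another matter. Worked on this step, the rule by the count of molecules keeps -50.1 kcal/mol; computed: -48.7 kcal/mol; 1.4 kcal/mol apart, inside the count's margin of 1.8 kcal/mol. The class's rule on this step: -50.1 kcal/mol plus 1.6 kcal/mol gives -48.5 kcal/mol, 0.2 kcal/mol from the computed -48.7 kcal/mol, inside the class's margin of 0.8 kcal/mol; the nearer estimate is the class's.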